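Problem. A ketone and one molecule of water combine to a single diol: `C=[CH:9][CH:1](C)[C:6](C)=[O:3].[OH2:8]>>C=[CH:9][C:6](C)([OH:3])[CH:1](C)[OH:8]`. How high is the barrier, and what is the reaction energy? The convention is set as follows.

The RGD1 data set reports no path followed from this saddle point at a DFT level; it assigned the saddle point to this reaction with a trained classifier. The saddle point and the energies are the set's: electronic energies at B3LYP-D3/TZVP in the gas phase, each side as the set optimised it, each molecule on its own. Ours, at B3LYP-D3(BJ)/def2-SVP on the set's geometries, are the bond orders (Wiberg, IAO basis) and the IAO charges.

Solution. Read the structures side by side. In the reactant the vinyl carbon C9 sits on C1, next to the carbonyl carbon C6. In the product it sits on C6, so C1-C9 breaks and C6-C9 forms. Water fills the gaps: C1-O8 forms, O8-H8 breaks and O3-H8 forms. The carbonyl bond C6-O3 drops to a single bond. The reacting atoms make a ring of six at the saddle point.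

How costly is such a step? The forecaster reasoned that a bridging vinyl group and a water addition would be awkward to arrange in one geometry. It reasoned that the driving force would give no help, so the barrier should be dominated by the cost of that arrangement and should be very high. For the geometry, the forecaster pictured C9 almost symmetrically between C1 and C6. It expected the breaking bond to be stretched and the forming bond to be the longer one, because it thought the water attack on C1 would be slow to develop.

For the shifting vinyl carbon the calculation gives C6-C9 measuring 1.60 Å at the transition state and C1-C9 measuring 2.18 Å. On the forming carbon-carbon bond: the forecast of 2.15 Å for C6-C9 is 0.55 Å longer than the calculated value. On the breaking one: the forecast of 2.05 Å for C1-C9 is 0.13 Å shorter than the calculated value and counts as a hit. On how far the two have come: at the transition state, C6-C9 and C1-C9 are about equally far along. Now the water part: C1-O8 has made 21% of its change in bond order at the transition state, and O3-H8 has made 22% of its change in bond order. Set against the vinyl shift, at the transition state, C6-C9 is further along than C1-O8.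

For the energies, the calculation gives a barrier above the separate reactants that comes to 64.3 kcal/mol. On the barrier: the blind forecast of 72.0 kcal/mol for the barrier lies 7.7 kcal/mol over the calculated value. Between the two sides the calculation gives a reaction energy that comes to -0.4 kcal/mol. For the way back the calculation gives a 64.7 kcal/mol reverse barrier above the product.

The answer: a barrier of 64.3 kcal/mol above the separate reactants at B3LYP-D3/TZVP; a reaction energy of -0.4 kcal/mol at B3LYP-D3/TZVP.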